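`C[SiH:1](C)[O:5]/[CH:3]=[CH:2]\[CH:4]=[N:8]\c1ccccc1Cl`

What happens to this silicon shift when the group on N8 is changed from cyclopropyl to 2-chlorophenyl?

Let us go through it step by step, beginning with the single change: the group on N8. One member carries a cyclopropyl ring there and the other a 2-chlorophenyl ring, and every other atom stays as it was. Here is the 2-chlorophenyl reaction as drawn: `C[SiH:1](C)[O:5]/[CH:3]=[CH:2]\[CH:4]=[N:8]\c1ccccc1Cl>>C[SiH:1](C)[N:8](c1ccccc1Cl)/[CH:4]=[CH:2]\[CH:3]=[O:5]`. The cyclopropyl reactant is `C[SiH](C)O/C=C\C=N\C1CC1`.

Now read the drawing from the silicon. Si1 carries two methyl groups and a hydrogen, and it starts out bonded to O5, at one end of the chain O5, C3, C2, C4, N8. N8-Si1 forms and O5-Si1 breaks. Along the chain, C3-O5 rises to a double bond, C2-C3 drops to a single bond, C4-C2 rises to a double bond, and N8-C4 drops to a single bond. The varied group sits directly on N8, an atom that gains a bond. It stands at the far end of the chain from O5, the atom that loses the silicon.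

That leaves some open questions. How high is the barrier in each member? How far has N8-Si1 come at each transition state, and how far has O5-Si1 come? Where does each member end up?

Take the barrier to begin with. What follows is electronic energy at ωB97M-V/def2-TZVP on geometries from B3LYP-D3(BJ)/def2-SVP in the gas phase wherever nothing else is named, with each barrier counted from the reactant at its lowest located minimum. With the group on N8 exchanged, from the cyclopropyl member to the 2-chlorophenyl member the barrier in electronic energy above the reactant at its lowest located minimum at ωB97M-V/def2-TZVP//B3LYP-D3(BJ)/def2-SVP in the gas phase goes down by 3.0 kcal/mol, from 8.0 kcal/mol to 5.0 kcal/mol.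

Next, look inside each transition state. The bond orders are of Wiberg's kind, in the IAO basis, at B3LYP-D3(BJ)/def2-SVP. Start with N8-Si1, the bond on the atom that carries the group, and then go on to O5-Si1 at the other end of the chain. Across the pair, the two members are about the same in the mean share of their change in bond order that the two forming and breaking bonds have made, the share of its change in bond order that N8-Si1 has made, the share of its change in bond order that O5-Si1 has made and the synchronicity, all at the transition state. Within the cyclopropyl member, at the transition state of the cyclopropyl member, N8-Si1 is further along than O5-Si1. As for the position along the path, the transition state is central in both members.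

What about the end of the step, once silicon sits on N8? Here, the reaction energy in electronic energy between the separate, relaxed molecules of the two sides at ωB97M-V/def2-TZVP//B3LYP-D3(BJ)/def2-SVP in the gas phase for the cyclopropyl member, 2.6 kcal/mol, and that for the 2-chlorophenyl member, 2.0 kcal/mol, are about the same.

One pair of barriers remains to set beside the opening comparison: the barrier in electronic energy above the reactant at its lowest located minimum at B3LYP-D3(BJ)/def2-SVP in the gas phase for the cyclopropyl member, 6.0 kcal/mol, and that for the 2-chlorophenyl member, 5.9 kcal/mol, are about the same.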